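The first thought on seeing `FC(F)(F)[C:9]#[N+:6][S-:2].CS[CH:5]=[CH2:3]>>CS[C@@H:5]1[S:2][N:6]=[C:9](C(F)(F)F)[CH2:3]1` goes to the chain of three atoms on the left side of the arrow. As drawn, from left to right, this step is a 1,3-dipolar cycloaddition of a nitrile sulfide to an alkene. Partner A is `FC(F)(F)[C:9]#[N+:6][S-:2]`, which bears S2, N6 and C9, and partner B is `[CH2:3]=[CH:5]SC`, which bears C3 and C5. In partner A, C9 bears a trifluoromethyl group and is triply bonded to N6, which carries a formal positive charge, while S2 at the end of the chain carries a formal negative charge. In partner B a methylthio group stands on C5, and C3 is the methylene end of the double bond. The product is drawn with a five-membered ring that holds one sulfur, one nitrogen and three carbons. Across the arrow, C9-C3 forms and S2-C5 forms. C3-C5 drops to a single bond, and C9-N6 is drawn triple on the left and double on the right.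

From these structures the forecaster reasoned that the trifluoromethyl group would pull electron density from C9 and make that carbon the most electrophilic site of partner A. The methylthio group should donate through its lone pair into the double bond, and that donation should leave C3 as the nucleophilic end. The forecaster assumed that C5 would take on partial positive character and find support in the adjacent sulfur. The forecaster argued that C3 reaching toward C9 would be the dominant interaction. C9-C3 should therefore be the shorter contact at the saddle point, and S2-C5 should stay clearly longer. The forecaster also thought that the larger covalent radius of sulfur would add to the length of S2-C5. The forecaster pictured a strongly exothermic step, and it reasoned that this would put the transition state early. Both forming bonds should then still be long at the saddle point. The forecaster thought that a nitrile sulfide would be a reactive dipole with small gaps to good partners, and that the matching of these two partners would lower the barrier further.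

What do the optimised structures give for the two contacts? The path runs in one stage. The saddle point has C9-C3 measuring 2.24 Å at the transition state; the forecast of 2.20 Å for C9-C3 is 0.04 Å shorter than the calculated value and counts as a hit. The contact at the sulfur end comes out with S2-C5 measuring 3.32 Å. The forecast of 2.70 Å for S2-C5 is 0.62 Å shorter than the calculated value. The finished ring has C9-C3 measuring 1.51 Å at the product end of the path and S2-C5 measuring 1.87 Å.

The electronic structure comes next, and charges are IAO charges and bond orders are Wiberg bond orders in the IAO basis, at B3LYP-D3(BJ)/def2-SVP. The saddle point carries a C9-C3 bond order of 0.25 at the transition state and an S2-C5 bond order of 0.13. The bonds drawn as multiple in the two partners stand at a C9-N6 bond order of 2.18 and a C3-C5 bond order of 1.65. On the way to the ring, C9-C3 has covered 25% of the way to its product bond order, and S2-C5 has covered 13% of the way to its product bond order. The two forming bonds have made 19% of their change in bond order on average, with a synchronicity of 0.69 at the transition state. The blind forecast that the transition state would be early holds: this is an early transition state.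

Charge passes from one partner to the other: partner B has given up 0.12 e of charge at the transition state, and partner A has taken up 0.12 e of charge at the transition state. Among the frontier orbitals of the separate partners, the calculation places the HOMO of partner B at -5.8 eV at B3LYP-D3(BJ)/def2-SVP and the LUMO of partner A at -1.7 eV at B3LYP-D3(BJ)/def2-SVP. For the two possible pairings of filled and empty orbitals, the gap from the HOMO of partner A to the LUMO of partner B at B3LYP-D3(BJ)/def2-SVP, 7.0 eV, is larger than the gap from the HOMO of partner B to the LUMO of partner A at B3LYP-D3(BJ)/def2-SVP, 4.1 eV.

The energies of the step remain. The level is ωB97M-V/def2-TZVP//B3LYP-D3(BJ)/def2-SVP in the gas phase and the energies are given in electronic energy, unless something else is named; a barrier is counted from the separated molecules. Deforming each partner to its shape at the saddle point has a price: the electronic distortion energy of partner B at B3LYP-D3(BJ)/def2-SVP in the gas phase, 2.2 kcal/mol, is smaller than that of partner A, 7.0 kcal/mol. Against this price stands an electronic interaction energy of -13.8 kcal/mol between the two distorted partners at the transition state at B3LYP-D3(BJ)/def2-SVP in the gas phase. The balance of the whole step is a -64.6 kcal/mol reaction energy in electronic energy between the separate, relaxed molecules of the two sides at ωB97M-V/def2-TZVP//B3LYP-D3(BJ)/def2-SVP in the gas phase. The first figure for the climb is a barrier of 7.6 kcal/mol in electronic energy above the complex of the two partners at ωB97M-V/def2-TZVP//B3LYP-D3(BJ)/def2-SVP in the gas phase. Next comes a barrier of 1.4 kcal/mol in electronic energy above the separated molecules at ωB97M-V/def2-TZVP//B3LYP-D3(BJ)/def2-SVP in the gas phase. The blind forecast of 10.0 kcal/mol for the barrier in electronic energy above the separated molecules at ωB97M-V/def2-TZVP//B3LYP-D3(BJ)/def2-SVP in the gas phase lies 8.6 kcal/mol over the calculated value.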